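A: The drawing first: `C[C:6](CCC#N)=[O+:8][BH3-:7]>>C[C@@H:6](CCC#N)[O:8][BH2:7]`. The forecaster reasoned that boron on O8 should already pull the carbon-oxygen bond strongly toward oxygen. It expected C6 to accept a hydride readily from there.

B: Before the expectations go further, what does the drawing itself settle?

A: The step drawn here, read from left to right, is a hydride shift from boron to carbon in the Lewis adduct of a borane and a carbonyl compound. On the left O8 carries a formal positive charge and B7 a formal negative charge, and on the right both atoms are neutral. C6 bears a methyl group and a chain of two methylene units that ends in the cyano group. B7-H7 breaks, H7-C6 forms, and C6-O8 drops to a single bond. B7 keeps its two other hydrogens.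

B: Where did the forecaster see the price of that shift?

A: The forecaster reasoned that the cost should be geometric. It pictured a cyclic path through B7, O8, C6 and H7 that would force a bent arrangement. The boron-hydrogen bond would have to stretch while the hydride would come at C6 from an angle far from ideal, and C6 would have to begin to pyramidalise.

B: Did that reasoning end in a number?

A: The forecaster judged that a preorganised adduct should pay less than an intermolecular hydride transfer, and it reasoned that the bent path should still cost something. It guessed one figure for the barrier from that.

B: And the look of the saddle point?

A: The forecaster argued that a strongly exothermic step should cross an early transition state. It expected the boron-hydrogen bond to be only moderately stretched there, and it expected the carbon-hydrogen distance to be still long. It guessed a value for each of the two.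

B: Then to the calculation, beginning with the energies.

A: What follows is electronic energy at ωB97M-V/def2-TZVP on geometries from B3LYP-D3(BJ)/def2-SVP in the gas phase wherever nothing else is named, with each barrier counted from the minimum at the reactant end of the path. For the whole step the calculation has a reaction energy in electronic energy between the minima at the two ends of the path at ωB97M-V/def2-TZVP//B3LYP-D3(BJ)/def2-SVP in the gas phase that comes to -34.0 kcal/mol.

B: And the climb to the saddle point, at every level on hand?

A: The barrier in electronic energy above the minimum at the reactant end of the path in the gas phase, always with the saddle point and the minima on both sides as optimised at B3LYP-D3(BJ)/def2-SVP, comes to 15.6 kcal/mol at B3LYP-D3(BJ)/def2-SVP, 13.3 kcal/mol at M06-2X/def2-TZVP, 15.0 kcal/mol at PBE0-D3(BJ)/def2-SVP, 15.2 kcal/mol at ωB97X-D/def2-SVP and 13.4 kcal/mol at ωB97M-V/def2-TZVP. The blind forecast of 13.0 kcal/mol for the barrier in electronic energy above the minimum at the reactant end of the path at ωB97M-V/def2-TZVP//B3LYP-D3(BJ)/def2-SVP in the gas phase was 0.4 kcal/mol too low, which counts as a hit.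

B: How many stages does the path have?

A: The path has a single stage, and its saddle point has a single imaginary frequency of 251i cm-1.

B: Take B7-H7 next. What are its lengths at the start and at the top of the climb?

A: The optimised structures have B7-H7 measuring 1.23 Å at the reactant end of the path and B7-H7 measuring 1.24 Å at the transition state. The forecast of 1.35 Å for B7-H7 was 0.11 Å too long.

B: And H7-C6 at that same point?

A: The geometry there has H7-C6 measuring 2.10 Å. The forecast of 1.55 Å for H7-C6 was 0.55 Å too short. Next comes H7-C6 measuring 1.11 Å at the product end of the path.

B: What moves in the imaginary mode?

A: H7-C6 makes up 99% of the stretching of the two forming and breaking bonds in the imaginary mode, while B7-H7 makes up 1% of the stretching of the two forming and breaking bonds in the imaginary mode.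

B: And the charges on the atoms that part company, B7 and H7?

A: Charges are IAO charges and bond orders are Wiberg bond orders in the IAO basis, at B3LYP-D3(BJ)/def2-SVP. The calculation places a charge of -0.27 e on B7 at the reactant end of the path beside a charge of -0.20 e on B7 at the transition state. The migrating atom has a charge of -0.04 e on H7 at the reactant end of the path beside a charge of -0.03 e on H7 at the transition state.

B: Last question: how far have the bonds come at the transition state?

A: The structure at that point carries H7-C6 with a bond order of 0.05 and B7-H7 with a bond order of 0.89. Around O8 stand C6-O8 with a bond order of 1.49 and B7-O8 with a bond order of 0.50. H7-C6 has made 3% of its change in bond order, and B7-H7 has made 7% of its change in bond order. B7-H7 and H7-C6 are about equally far along at the transition state, with a synchronicity of 0.62 at the transition state. On average the two forming and breaking bonds stand at 5% of their change in bond order at the transition state. The blind forecast that the transition state would be early holds: this is an early transition state.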